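Seeing `C/[N+:8]([CH2-:4])=[CH:3]/[C:7](C)=O.FC[C:1]#[CH:6]>>C[N:8]1[CH2:4][C:1](CF)=[CH:6][C@H:3]1[C:7](C)=O`, the forecaster reasoned that the acetyl group on C3 should draw negative charge away from that carbon and weaken the donor ability of the molecule that bears it. As drawn, from left to right, this step is a 1,3-dipolar cycloaddition of an azomethine ylide to an alkyne. Partner A is `[CH2-:4]/[N+:8](C)=[CH:3]\[C:7](C)=O`, which bears C3, C4, C7 and N8, and partner B is `[CH:6]#[C:1]CF`, which bears C1 and C6. Partner A carries a methyl group on N8, the acetyl group on C3 and an unsubstituted methylene end at C4. Partner B has a fluoromethyl group on C1 and a hydrogen on C6. Two bonds form, C3-C6 and C4-C1, and a five-membered ring closes through N8. The triple bond C6-C1 becomes a double bond in the product, and the double bond C3-N8 becomes a single bond. The path in question is the s-cis one, with the oxygen of the carbonyl group on C3 on the same side of its bond to C3 as the double bond to N8.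

The forecaster judged partner B to be weakly activated, since its fluoromethyl group would withdraw electrons only by induction and would stand out of conjugation with the triple bond. It thought that the in-plane pi system of the triple bond would have to distort, which should make partner B a reluctant reaction partner. From these points the forecaster inferred a definite height for the barrier above the complex of the two partners. For the two forming bonds, the forecaster reasoned that C4 would be the stronger nucleophile and would carry the fuller negative charge. C1 was expected to be the more electrophilic carbon of the triple bond, so C4-C1 should be the shorter of the two at the saddle point. It reasoned that C3 would be the weaker nucleophile, and that C3-C6 should stay the longer distance. The forecaster argued that a step forming two sigma bonds should be strongly exothermic, and that its transition state should come early with both forming bonds still long.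

The calculation now takes up these points one by one. The level is ωB97M-V/def2-TZVP//B3LYP-D3(BJ)/def2-SVP in the gas phase, the energies are given in electronic energy and a barrier is counted from the complex of the two partners, unless something else is named. The path runs in one stage. Between its two ends the step shows a reaction energy of -65.3 kcal/mol at ωB97M-V/def2-TZVP//B3LYP-D3(BJ)/def2-SVP in the gas phase, in electronic energy, between the minima at the two ends of the path. How high is the saddle point above the complex? Keeping the structures of the saddle point and of the minima on both sides as B3LYP-D3(BJ)/def2-SVP gave them, the barrier in electronic energy above the complex of the two partners in the gas phase is 8.8 kcal/mol at B3LYP-D3(BJ)/def2-SVP, 7.0 kcal/mol at PBE0-D3(BJ)/def2-SVP, 7.1 kcal/mol at PBE0-D3(BJ)/def2-TZVP, 11.1 kcal/mol at ωB97X-D/def2-TZVP and 9.7 kcal/mol at ωB97M-V/def2-TZVP. The blind forecast of 15.0 kcal/mol for the barrier in electronic energy above the complex of the two partners at ωB97M-V/def2-TZVP//B3LYP-D3(BJ)/def2-SVP in the gas phase turned out 5.3 kcal/mol too high.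

Next comes the energy spent on distorting each partner. The electronic distortion energy of partner A at B3LYP-D3(BJ)/def2-SVP in the gas phase, 8.4 kcal/mol, and that of partner B, 7.9 kcal/mol, are about the same. Set against these costs is an electronic interaction energy of -15.4 kcal/mol between the two distorted partners at the transition state at B3LYP-D3(BJ)/def2-SVP in the gas phase. By bond order is meant the Wiberg bond order in the IAO basis, by charge the IAO charge, at B3LYP-D3(BJ)/def2-SVP.

Now the geometry of the saddle point, one forming bond at a time. For the bond from the methylene end, the optimised structure has C4-C1 measuring 2.37 Å at the transition state. The forecast of 2.20 Å for C4-C1 turned out 0.17 Å too short. At the carbon with the acetyl group, the saddle point has C3-C6 measuring 2.44 Å. The forecast of 2.35 Å for C3-C6 turned out 0.09 Å too short, which counts as a hit. In the ring of the product, the corresponding distances are C4-C1 measuring 1.51 Å at the product end of the path and C3-C6 measuring 1.51 Å.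

Charge passes between the reacting molecules on the way to the saddle point: partner A has given up 0.12 e of charge at the transition state, and partner B has taken up 0.12 e of charge at the transition state. The atom C3 has -0.25 e on C3 at the reactant end of the path, beside -0.18 e on C3 at the transition state. For C1 the values are -0.02 e on C1 at the reactant end of the path and -0.08 e on C1 at the transition state. The bonds next to the forming ones appear as C6-C1 with a bond order of 2.57, C3-C7 with a bond order of 1.14 and C4-N8 with a bond order of 1.39.

How far have the forming bonds come? The bond order of C3-C6 at the transition state, 0.22, and that of C4-C1, 0.25, are about the same. C3-C6 has covered 22% of the way to its product bond order at the transition state, and C4-C1 has covered 24% of the way to its product bond order. On average the two forming bonds stand at 23% of their change in bond order. At the transition state, C4-C1 and C3-C6 are about equally far along. On the question of where the saddle point lies along the path, the blind forecast that the transition state would be early holds: the transition state is early.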